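In `CC(=O)c1ccc(-[n:4]2[n:5][c:2](C)[o:8][c:3]2=O)cc1`, a methyl group sits on C2 and an aryl ring on N4, and that ring bears an acetyl group para to N4. C3 carries an exocyclic carbonyl oxygen, and O8 is the ring oxygen between C2 and C3. The whole reaction is `CC(=O)c1ccc(-[n:4]2[n:5][c:2](C)[o:8][c:3]2=O)cc1>>CC(=O)c1ccc([N-:4][N+:5]#[C:2]C)cc1.O=[C:3]=[O:8]`. As drawn, from left to right, this step is a loss of carbon dioxide from a 1,3,4-oxadiazol-2(3H)-one to a nitrile imine.

The five-membered ring of the reactant runs from N4 through N5, C2, O8 and C3 and back to N4. N4 is bonded to three atoms: the ipso carbon of the aryl ring, N5 and C3. C2 stands between N5 and O8 and holds the methyl group. C3 stands between O8 and N4 and holds the carbonyl oxygen. Two ring bonds break, C2-O8 and N4-C3, and these two share no atom. Their loss cuts the ring into two fragments: a chain of three atoms, N4, N5 and C2, and a unit of C3 and O8 that takes the carbonyl oxygen with it. That unit is `O=[C:3]=[O:8]`, in which C3-O8 rises to a double bond and C3 bears two double-bonded oxygens. The chain is `C[C:2]#[N+:5][N-:4]c1ccc(C(C)=O)cc1`, open and free of any ring apart from the aryl one. What is new in it is the triple bond C2-N5, with a formal positive charge on N5 and a formal negative charge on N4. The aryl ring and its acetyl group remain on N4, and the methyl group remains on C2.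

On geometries from B3LYP-D3(BJ)/def2-SVP throughout: electronic energies in the gas phase, with barriers from the reactant at its lowest located minimum. 53.3 kcal/mol at B3LYP-D3(BJ)/def2-SVP, 50.8 kcal/mol at B3LYP-D3(BJ)/def2-TZVP: this step's barrier moves by -2.5 kcal/mol between the two. Its class, 54 steps computed alike, has a median of -2.6 kcal/mol for that change, with eight of ten from -3.3 kcal/mol to -2.5 kcal/mol: this step lies at the upper edge of that span. In eight of ten or more of these steps the class's median, added to the barrier at B3LYP-D3(BJ)/def2-SVP, gave the barrier at B3LYP-D3(BJ)/def2-TZVP to within 0.7 kcal/mol: on a next step of the class computed alike allow for that much. This step's own sum, 50.7 kcal/mol, misses its barrier at B3LYP-D3(BJ)/def2-TZVP by 0.1 kcal/mol: within the allowance; with nothing added the two barriers lie 2.5 kcal/mol apart; this step is itself among the 54 steps counted.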